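`F[B-:2](F)([CH2:8][CH:1]=[CH2:7])[N+:6](C1CCC1)=[CH2:5]`

C7-C5 has to form and C8-B2 has to break: `F[B-:2](F)([CH2:8][CH:1]=[CH2:7])[N+:6](C1CCC1)=[CH2:5]>>F[B:2](F)[N:6](C1CCC1)[CH2:5][CH2:7][CH:1]=[CH2:8]`.

As drawn, from left to right, this step is a transfer of the allyl group from boron to the imine carbon within the adduct of an allylborane with an imine, over a ring of six, giving an aminoborane.

Reading the left side: B2 carries two fluorines, C8 and N6, and is formally negative. N6 is formally positive, carries a ring of four carbons and is double-bonded to C5, a methylene end. C8 is attached to C1, and C1 is double-bonded to C7, another methylene end. The chain runs B2, C8, C1, C7, and the new bond to C5 links it back through N6 to B2: six atoms in the ring. On the right side, C1-C8 rises to a double bond, C7-C1 drops to a single bond and N6-C5 drops to a single bond. B2-N6 is drawn single on both sides, and the formal charges are gone.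

Open points: how long are C7-C5 and C8-B2 at the saddle point, how far has each come, and where does the saddle point sit between the two ends of the path?

The optimised structure has the ring atoms in a boat, with lengths of 2.15 Å for C7-C5 and 1.91 Å for C8-B2 at the transition state. For scale, take a C7-C5 distance of 1.54 Å at the product end of the path and a C8-B2 distance of 1.63 Å at the reactant end of the path.

Now the bond orders. By bond order is meant the Wiberg bond order in the IAO basis, by charge the IAO charge, at B3LYP-D3(BJ)/def2-SVP. On that scale, C7-C5 has made 43% of its change in bond order at the transition state, and C8-B2 has made 40% of its change in bond order. C7-C5 and C8-B2 are about equally far along at the transition state.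

What about the remaining ring bonds at that point? The allyl carbons show a bond order of 1.36 for C1-C8 at the transition state and a bond order of 1.47 for C7-C1. Around N6 the saddle point has a bond order of 1.40 for N6-C5 and a bond order of 0.89 for B2-N6. Placing it on the path, the saddle point is central, and the path has a single stage.

Now the energy: how high is the climb, and where does the step end? The level is ωB97M-V/def2-TZVP//B3LYP-D3(BJ)/def2-SVP in the gas phase, the energies are given in free energy (low modes after Grimme, 1 M) and a barrier is counted from the minimum at the reactant end of the path, unless something else is named. The calculation gives a 17.7 kcal/mol barrier at ωB97M-V/def2-TZVP//B3LYP-D3(BJ)/def2-SVP in the gas phase, in free energy (low modes after Grimme, 1 M), above the minimum at the reactant end of the path. The step ends with a reaction energy of -22.4 kcal/mol at ωB97M-V/def2-TZVP//B3LYP-D3(BJ)/def2-SVP in the gas phase, in free energy (low modes after Grimme, 1 M), between the minima at the two ends of the path.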